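`FC(F)[CH2:8][OH:5].CC(C)(C)C[CH:7]=[O:4]`

Let us start with the bonds that have to be made and broken. H8 is bonded to C8 on the left and has to end up on C7, so H8-C8 breaks and H8-C7 forms. H5 is bonded to O5 and has to end up on O4, so O5-H5 breaks and H5-O4 forms. That makes two bonds forming and two breaking, and each of the two hydrogens moves from one molecule to the other. We write the whole thing on the board: `FC(F)[CH2:8][OH:5].CC(C)(C)C[CH:7]=[O:4]>>FC(F)[CH:8]=[O:5].CC(C)(C)C[CH2:7][OH:4]`. As drawn, from left to right, this step is an uncatalysed transfer of two hydrogens from an alcohol to a carbonyl group.

Now we read the two molecules on the left. In `[OH:5][CH2:8]C(F)F`, C8 carries O5 and a neighbouring carbon with two fluorines. In `CC(C)(C)C[CH:7]=[O:4]`, C7 is double-bonded to O4 and joined to a methylene carbon that bears a tert-butyl group. Both hydrogens leave the one molecule and both arrive on the other, so C8-O5 rises to a double bond and C7-O4 drops to a single bond. On the right we have `O=CC(F)F` and `CC(C)(C)CCO`. The two fluorines stay on their carbon and the tert-butyl group stays where it is.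

We fix our terms before we walk along the path. Energies are given in electronic energy at B3LYP-D3(BJ)/def2-SVP in the gas phase and a barrier is counted from the complex of the two partners, unless something else is named. Bond orders are Wiberg bond orders in the IAO basis.

We set off and watch H8, with C8 and C7, and H5, with O5 and O4. The point at 26% of the stretch of the path in which the bonds change has an electronic energy at B3LYP-D3(BJ)/def2-SVP in the gas phase of 22.5 kcal/mol above the complex of the two partners, with 1.62 Å for H8-C7 (bond order 0.14), 1.44 Å for H5-O4 (0.18), 1.12 Å for H8-C8 (0.79), 1.00 Å for O5-H5 (0.69).

Where does the transition state lie in that stretch? 48% of the stretch of the path in which the bonds change lies before the transition state.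

How high is it? The calculation finds a barrier of 34.5 kcal/mol in electronic energy above the complex of the two partners at B3LYP-D3(BJ)/def2-SVP in the gas phase. Beside it stands a barrier of 39.7 kcal/mol in electronic energy above the complex of the two partners at ωB97M-V/def2-TZVP//B3LYP-D3(BJ)/def2-SVP in the gas phase.

And how far have H8-C8, H8-C7, O5-H5 and H5-O4 come at the transition state? The four forming and breaking bonds have made 52% of their change in bond order at the transition state, on average: by that measure (under 40% early, over 60% late) it is central; where it lies on the way, in per cent of the stretch, is another measure.

Each hydrogen has its own pair of bonds to look at. For H8, H8-C8 and H8-C7 are about equally far along at the transition state. For H5, at the transition state, O5-H5 and H5-O4 are about equally far along. Along the path the bonds change in one stage.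

We walk on along the path and look again at H8 on its way to C7 and H5 on its way to O4. The point at 74% of the stretch of the path in which the bonds change has an electronic energy at B3LYP-D3(BJ)/def2-SVP in the gas phase of 25.2 kcal/mol above the complex of the two partners, with 1.13 Å for H8-C7 (bond order 0.80), 0.99 Å for H5-O4 (0.73), 1.67 Å for H8-C8 (0.13), 1.54 Å for O5-H5 (0.14).

The point at 74% of that stretch is not the path's end: its energy stands 16.1 kcal/mol above the minimum at the product end of the path. The step comes with a reaction energy of 9.1 kcal/mol in electronic energy between the minima at the two ends of the path at B3LYP-D3(BJ)/def2-SVP in the gas phase.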